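In `[CH2:5]=[N+:7]=[N-:4].CC(C)(C)[C:2]#[CH:9]>>CC(C)(C)[C:2]1=[CH:9][N:4]=[N:7][CH2:5]1`, the alkyne carbon C2 carries a tert-butyl group and its neighbour C9 carries a hydrogen atom; on the other partner, C5 is a methylene end bonded to the central nitrogen N7, which bears the positive formal charge, and the terminal nitrogen N4 bears the negative one. The step drawn here, read from left to right, is a 1,3-dipolar cycloaddition of a diazo compound to an alkyne. Two bonds form, C5-C2 and N4-C9. The tert-butyl group therefore stands on a carbon of the new bond C5-C2. The drawn product is a ring of five atoms, in which C5-N7 drops to a single bond and C2-C9 is drawn double in place of triple.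

The drawing leaves the energy open. How high is the saddle point between the two ends of the path? And how much does that figure depend on the kind of energy quoted and on the point from which it is counted?

What follows is electronic energy at ωB97M-V/def2-TZVP on geometries from B3LYP-D3(BJ)/def2-SVP in the gas phase, with each barrier counted from the separated molecules, wherever nothing else is named. On that convention the calculation finds a barrier that comes to 18.7 kcal/mol above the separated molecules, in electronic energy at ωB97M-V/def2-TZVP//B3LYP-D3(BJ)/def2-SVP in the gas phase. Zero-point energy is the next term, and with it the step has a barrier that comes to 20.2 kcal/mol above the separated molecules, in electronic energy with zero-point energy at ωB97M-V/def2-TZVP//B3LYP-D3(BJ)/def2-SVP in the gas phase. Enthalpy comes next, with a barrier that comes to 19.4 kcal/mol above the separated molecules, in enthalpy at ωB97M-V/def2-TZVP//B3LYP-D3(BJ)/def2-SVP in the gas phase. Turning to free energy, the saddle point carries a barrier that comes to 30.4 kcal/mol above the separated molecules, in free energy (harmonic, 1 atm) at ωB97M-V/def2-TZVP//B3LYP-D3(BJ)/def2-SVP in the gas phase.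

The treatment of low modes after Grimme gives each vibration an entropy between that of a harmonic oscillator and that of a free rotor, closer to the rotor the softer the vibration, and leaves zero-point energy and enthalpy harmonic. That treatment yields a barrier that comes to 31.1 kcal/mol above the separated molecules, in free energy (low modes after Grimme, 1 atm) at ωB97M-V/def2-TZVP//B3LYP-D3(BJ)/def2-SVP in the gas phase. Under a changed standard state, the harmonic treatment has a barrier that comes to 28.5 kcal/mol above the separated molecules, in free energy (harmonic, 1 M) at ωB97M-V/def2-TZVP//B3LYP-D3(BJ)/def2-SVP in the gas phase. The treatment after Grimme has a barrier that comes to 29.2 kcal/mol above the separated molecules, in free energy (low modes after Grimme, 1 M) at ωB97M-V/def2-TZVP//B3LYP-D3(BJ)/def2-SVP in the gas phase under that same standard state.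

From where is all of this counted? So far the zero has been the separated molecules. A second zero lies on the path, and from it the calculation records a barrier that comes to 21.0 kcal/mol above the complex of the two partners, in electronic energy at ωB97M-V/def2-TZVP//B3LYP-D3(BJ)/def2-SVP in the gas phase. The same complex serves as zero for a barrier that comes to 25.1 kcal/mol above the complex of the two partners, in free energy (harmonic, 1 atm) at ωB97M-V/def2-TZVP//B3LYP-D3(BJ)/def2-SVP in the gas phase. With low modes after Grimme, the complex as zero gives a barrier that comes to 23.9 kcal/mol above the complex of the two partners, in free energy (low modes after Grimme, 1 atm) at ωB97M-V/def2-TZVP//B3LYP-D3(BJ)/def2-SVP in the gas phase. A direct comparison of the two zeros is also available. Counted from the complex of the two partners the barrier in electronic energy at B3LYP-D3(BJ)/def2-SVP in the gas phase is 3.4 kcal/mol higher than counted from the separated molecules. Keep basis-set superposition in mind: with a double-zeta basis, partners that sit close use each other's basis functions, so the complex and the saddle point both come out a few kcal/mol too low relative to the separated molecules.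

Where does the step lead? It ends in the ring `CC(C)(C)C1=CN=NC1`. The path has a -50.9 kcal/mol reaction energy between the minima at the two ends of the path, in electronic energy at B3LYP-D3(BJ)/def2-SVP in the gas phase. The step shows a -53.8 kcal/mol reaction energy between the minima at the two ends of the path, in electronic energy at ωB97M-V/def2-TZVP//B3LYP-D3(BJ)/def2-SVP in the gas phase.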